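Which bonds have to be made and broken in `C[C:3](C)=[S+:8][O-:5].C[C:7]#[C:9]c1cc(F)cc(F)c1>>C[C:3]1(C)[S:8][O:5][C:9](c2cc(F)cc(F)c2)=[C:7]1C`?

The step drawn here, read from left to right, is a 1,3-dipolar cycloaddition of a sulfine (a thiocarbonyl oxide) to an alkyne.

Two bonds form, C3-C7 and O5-C9. What is lost is one bond from each of two multiple bonds: the double bond C3-S8 drops to a single bond, and the triple bond C7-C9 becomes a double bond.

What do the two molecules bring to these bonds? The sulfine `C[C:3](C)=[S+:8][O-:5]` has two methyl groups on C3, which is double-bonded to S8, and S8 in turn carries O5. As drawn, S8 bears a formal positive charge and O5 a formal negative charge. The alkyne `C[C:7]#[C:9]c1cc(F)cc(F)c1` has a methyl group on C7. On C9 it has a phenyl ring with two fluorine atoms, each meta to the ring carbon that is attached to C9.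

Which end of the alkyne meets which end of the sulfine? The methyl-bearing C7 is the carbon that bonds to C3, and the aryl-bearing C9 is the carbon that bonds to O5.

What is new in the product `C[C:7]1=[C:9](c2cc(F)cc(F)c2)[O:5][S:8][C:3]1(C)C`? It has a five-membered ring made up of C3, S8, O5, C9 and C7. C3 is now a saturated carbon with four single bonds, to its two methyl groups, S8 and C7. S8 and O5 are drawn neutral, and C9 now bears O5 beside its aryl group.

Gas phase, electronic energies, barriers from the complex of the two partners; the geometries come from B3LYP-D3(BJ)/def2-SVP.

+4.0 kcal/mol: by so much this step's barrier moves from B3LYP-D3(BJ)/def2-SVP, 24.2 kcal/mol, to B3LYP-D3(BJ)/def2-TZVP, 28.2 kcal/mol.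

For that change the class's median is +4.8 kcal/mol over 50 steps computed alike; eight of ten lie between +3.8 kcal/mol and +5.7 kcal/mol; this step lies inside that span.

To estimate the barrier at B3LYP-D3(BJ)/def2-TZVP of a next step computed alike, take its barrier at B3LYP-D3(BJ)/def2-SVP, add the median of the class and keep 1.0 kcal/mol as allowance; eight of ten or more of the counted steps lay inside.

With nothing added this step's barriers at B3LYP-D3(BJ)/def2-SVP and at B3LYP-D3(BJ)/def2-TZVP lie 4.0 kcal/mol apart; the sum with the median, 29.0 kcal/mol, is 0.8 kcal/mol off, within the allowance.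

This step belongs to the 50 steps counted.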